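I begin with the drawing: `Clc1ccc([N:7]=[N+:5]=[N-:1])cc1.N#C[C:2]#[C:4]C#N>>N#C[c:2]1[n:7](-c2ccc(Cl)cc2)[n:5][n:1][c:4]1C#N`.

The forecaster thought of the alkyne before anything else: two cyano groups should make it strongly electron-poor. It reasoned that this alkyne would be a very good match for the azide.

As drawn, from left to right, this step is a 1,3-dipolar cycloaddition of an azide to an alkyne.

I read the structures before going on. Partner A is `[N-:1]=[N+:5]=[N:7]c1ccc(Cl)cc1`, which bears N1, N5 and N7, and partner B is `N#C[C:2]#[C:4]C#N`, which bears C2 and C4. The chain of three nitrogens runs N7, N5, N1. N7 carries the chlorinated benzene ring, and N1 is the open end of the chain. C2 and C4 each carry one cyano group. Two bonds form, N7-C2 and N1-C4. The new ring of the product has five atoms: three nitrogens and two carbons.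

Now I follow the forecaster step by step. The forecaster reasoned that the azide would donate into the low-lying empty orbital of the alkyne. It concluded that the barrier would be considerably lower than for an ordinary alkyne. It guessed a figure for that barrier, in free energy above the loosely bound complex.

Next come the two forming bonds. The forecaster mistook N1 for the stronger nucleophilic end of the dipole, which in an azide is the substituted nitrogen, N7. It expected N1-C4 to be the shorter bond at the transition state. It expected N7-C2 to be the longer one because N7 carried the aryl group. It guessed a separate distance for each bond.

Then comes the position of the transition state. The forecaster judged the ring closure strongly exothermic and the climb easy. It concluded that the transition state would be early, with both new bonds still long.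

That gives me four items to check, and I take them one at a time. I start with the geometry of the saddle point, at the nitrogen that bears the ring.

The optimised structure has an N7-C2 distance of 2.13 Å at the transition state. The forecast of 2.30 Å for N7-C2 came out 0.17 Å too long.

Now the open end of the chain. The same structure has an N1-C4 distance of 2.15 Å. The forecast of 2.15 Å for N1-C4 came out exactly right, which counts as a hit.

I set the two side by side. N7-C2 at the transition state, 2.13 Å, and N1-C4, 2.15 Å, are about the same.

Where do these two bonds end up? The finished ring has an N7-C2 distance of 1.37 Å at the product end of the path and an N1-C4 distance of 1.36 Å.

How far along is the path at the saddle point? For that I need bond orders. Charges are IAO charges and bond orders are Wiberg bond orders in the IAO basis, at B3LYP-D3(BJ)/def2-SVP. The two new bonds carry N7-C2 with a bond order of 0.29 at the transition state and N1-C4 with a bond order of 0.30. N7-C2 stands at 24% of its change in bond order, and N1-C4 stands at 23% of its change in bond order. The two forming bonds have made 23% of their change in bond order on average. The blind forecast that the transition state would be early holds: the saddle point is early.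

I stay with this structure a moment. At the transition state, N7-C2 and N1-C4 are about equally far along. The azide chain and the alkyne hold N5-N1 with a bond order of 2.15 at the transition state and C2-C4 with a bond order of 2.22. What about the whole path? The path has a single stage, and along the path N1-C4 and N7-C2 change together.

Energies are left, and I need their convention before I use any. Here the level is ωB97M-V/def2-TZVP//B3LYP-D3(BJ)/def2-SVP in the gas phase, energies are told in free energy (harmonic, 1 atm) and a barrier is measured from the complex of the two partners, save where something else is named.

What does it cost to bring both molecules into their saddle-point shapes? The electronic distortion energy of partner A at B3LYP-D3(BJ)/def2-SVP in the gas phase, 17.5 kcal/mol, is larger than that of partner B, 12.7 kcal/mol. Against that cost stands an electronic interaction energy of -17.6 kcal/mol between the two distorted partners at the transition state at B3LYP-D3(BJ)/def2-SVP in the gas phase.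

Next, the end of the path. The step comes with a -59.7 kcal/mol reaction energy between the minima at the two ends of the path, in free energy (harmonic, 1 atm) at ωB97M-V/def2-TZVP//B3LYP-D3(BJ)/def2-SVP in the gas phase.

Only the climb remains. One figure in the calculation is a barrier that comes to 12.7 kcal/mol above the separated molecules, in electronic energy at B3LYP-D3(BJ)/def2-SVP in the gas phase.

The figure I have been waiting for is a barrier that comes to 23.1 kcal/mol above the complex of the two partners, in free energy (harmonic, 1 atm) at ωB97M-V/def2-TZVP//B3LYP-D3(BJ)/def2-SVP in the gas phase. The blind forecast of 16.0 kcal/mol for the barrier in free energy (harmonic, 1 atm) above the complex of the two partners at ωB97M-V/def2-TZVP//B3LYP-D3(BJ)/def2-SVP in the gas phase came out 7.1 kcal/mol too low.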